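In `C[C:8](=[CH2:3])[CH2:5][S@@:1](C)=[N:6]C(=O)c1ccc(Cl)cc1>>C[C:8]([CH2:3][N:6](C(=O)c1ccc(Cl)cc1)[S:1]C)=[CH2:5]`, which bonds have to be made and broken? C3-N6 forms and C5-S1 breaks. The step drawn here, read from left to right, is a [2,3] rearrangement of an allyl sulfilimine to an N-allyl sulfenamide.

What do you have on the left? You have the sulfilimine, and its sulfur, S1, carries three groups: a methyl group, the methylene carbon C5, and N6, which is joined to S1 by a drawn double bond. The drawing also marks S1 as a stereocentre. What sits on N6? A para-chlorobenzoyl group, bound through its carbonyl carbon. Now walk along the carbon chain from S1. C5 is bonded to C8, C8 bears a methyl group, and C8 is joined by a double bond to C3, a terminal methylene carbon.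

What do you have on the right? You have the sulfenamide. N6 has three partners here: C3, S1 and the carbonyl carbon. S1 has two partners, the methyl group and N6, and the sulfur-nitrogen bond is drawn single. The drawing carries no stereo mark at S1 on this side. And where is the carbon-carbon double bond now? C8-C5 rises to a double bond, and C3-C8 drops to a single bond. C5 is the terminal methylene carbon on this side, and C3 is the methylene carbon on N6.

Both levels are run on one set of geometries, from B3LYP-D3(BJ)/def2-SVP; a reaction energy is the difference between the reactant and the product, each at its lowest located minimum; all energies are electronic energies in the gas phase. For this step the calculation gives a reaction energy of -14.9 kcal/mol at M06-2X/def2-TZVP and of -14.7 kcal/mol at ωB97M-V/def2-TZVP: the reaction energy shifts by +0.2 kcal/mol. Within the class, over 70 counted steps, the same change of level shifts the reaction energy by +1.2 kcal/mol in the median, by +0.4 kcal/mol to +1.8 kcal/mol in eight of ten; among those counted, this step lies under that span. With a further step of this class in hand, its reaction energy at M06-2X/def2-TZVP plus 1.2 kcal/mol stands for the one at ωB97M-V/def2-TZVP, give or take 0.8 kcal/mol (how far that span reaches from its median); the margin is on the shift between the two levels alone, not on how accurate either level is; a margin of more than half the median (0.8 kcal/mol on 1.2 kcal/mol) leaves the sign of the shift settled in eight cases of ten and its size open between +0.4 kcal/mol and +1.8 kcal/mol: what carries over is which way, not how far. Applied to this step, the rule turns -14.9 kcal/mol into -13.7 kcal/mol (plus 1.2 kcal/mol); at ωB97M-V/def2-TZVP the calculation gives -14.7 kcal/mol; the difference, 1.0 kcal/mol, is outside the margin; if the 1.2 kcal/mol is left out, the gap comes to 0.2 kcal/mol, which is less: this step fares better without the rule.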